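`C/[N:4]=[N+:5](\C)[N-:8]c1ccccc1.Cl[C:7]#[CH:2]`

A methyl group sits on N4 and another on N5 of `C/[N:4]=[N+:5](\C)[N-:8]c1ccccc1`, and a phenyl group sits on N8. In `Cl[C:7]#[CH:2]` a chlorine sits on C7 and a hydrogen on C2. The whole step is `C/[N:4]=[N+:5](\C)[N-:8]c1ccccc1.Cl[C:7]#[CH:2]>>C[N:4]1[N:5](C)[N:8](c2ccccc2)[C:7](Cl)=[CH:2]1`.

As drawn, from left to right, this step is a 1,3-dipolar cycloaddition of an azimine to an alkyne.

What is each molecule? The azimine is an open chain of three nitrogens, N4, N5 and N8, with a double bond between N4 and N5, a formal positive charge on N5 and a formal negative charge on N8. Its partner is an alkyne with a triple bond between C2 and C7. The right side holds one neutral molecule, `CN1C=C(Cl)N(c2ccccc2)N1C`, a ring of five atoms: three nitrogens and two carbons.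

Which bonds are new? Two bonds form, N4-C2 and N8-C7, and each end of the nitrogen chain takes one alkyne carbon.

Which way round does the alkyne stand in the ring? The carbon with the chlorine is bonded to the nitrogen with the phenyl group, and the carbon with the hydrogen is bonded to a nitrogen with a methyl group.

Which bonds are gone? No bonded pair of atoms comes apart. N4-N5 drops to a single bond, and C2-C7 drops to a double bond.

The energies are electronic, in the gas phase; one set of geometries, optimised at B3LYP-D3(BJ)/def2-SVP, serves both levels; each reaction energy is taken between the separate, relaxed molecules of the two sides.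

For this step the calculation gives a reaction energy of -51.3 kcal/mol at B3LYP/def2-SVP and of -59.8 kcal/mol at B3LYP-D3(BJ)/def2-SVP; the shift is -8.5 kcal/mol.

Among the 413 steps counted for this class, the shift has its median at -8.1 kcal/mol; -9.8 kcal/mol to -6.8 kcal/mol holds eight of ten; this step is among those counted and lies inside that span.

For a further step of this class, the reaction energy at B3LYP-D3(BJ)/def2-SVP is estimated as the one at B3LYP/def2-SVP less 8.1 kcal/mol, allowing 1.7 kcal/mol (how far the span above reaches from its median); such a margin covers the move from one level to the other and says nothing of the error left at the second.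

For this step the rule yields -51.3 kcal/mol less 8.1 kcal/mol, that is -59.4 kcal/mol, where B3LYP-D3(BJ)/def2-SVP gives -59.8 kcal/mol; the difference, 0.4 kcal/mol, is inside the margin.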